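`CC(C)/[N:3]=[CH:8]/[O:9][C:2](C)=O>>CC(C)[N:3]([C:2](C)=O)[CH:8]=[O:9]`

`C[C:2](=O)[O:9]/[CH:8]=[N:3]/C1OCCO1>>C[C:2](=O)[N:3](C1OCCO1)[CH:8]=[O:9]`

As drawn, from left to right, either reaction is a Mumm rearrangement.

In both reactions the reacting core is the same: an acetyl group, with C2 as its carbonyl carbon, is joined through O9 to C8, a carbon that carries one hydrogen and is double-bonded to N3. The acetyl group leaves oxygen for nitrogen: N3-C2 forms and O9-C2 breaks. In the same step C8-O9 rises to a double bond and C8-N3 drops to a single bond. C8 and O9 end as a formyl group. One group is changed between the two reactions, and it sits directly on N3, an atom that takes on a new bond. In the isopropyl member that group is a branched three-carbon chain, joined to N3 through its middle carbon. In the 1,3-dioxolan-2-yl member it is a five-membered ring of three carbons and two oxygens, joined to N3 through the ring carbon that lies between the two oxygens. Neither group has a bond that forms or breaks as drawn. Each product is an imide: N3 carries the acetyl group, the formyl group and the group that stood there from the outset.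

Which barrier is the lower is said only for gaps over 1.0 kcal/mol; for either member a barrier is the height above the reactant at its lowest located minimum; electronic energy and the gas phase apply to every barrier here; both levels use one set of geometries, optimised at B3LYP-D3(BJ)/def2-SVP.

At B3LYP-D3(BJ)/def2-SVP the calculation gives 23.5 kcal/mol for the isopropyl member and 22.6 kcal/mol for the 1,3-dioxolan-2-yl member: 0.9 kcal/mol apart, and so too close to call.

At ωB97M-V/def2-TZVP one finds a barrier of 25.5 kcal/mol for the isopropyl member and of 24.4 kcal/mol for the 1,3-dioxolan-2-yl member; the gap is 1.1 kcal/mol, and the lower barrier is the 1,3-dioxolan-2-yl member's.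

Between B3LYP-D3(BJ)/def2-SVP and ωB97M-V/def2-TZVP the two barriers move by +2.0 kcal/mol (the isopropyl member) and +1.8 kcal/mol (the 1,3-dioxolan-2-yl member); the gap between the two, counted as the 1,3-dioxolan-2-yl member's barrier less the isopropyl member's, changes from -0.9 kcal/mol to -1.1 kcal/mol, by 0.2 kcal/mol.

Among 136 counted pairs that 109 reactions of the class form, the median size of a barrier's move is 1.9 kcal/mol, that of a gap's move 0.5 kcal/mol; 0.9 kcal/mol or less is the move of eight gaps in ten; the order that is called at B3LYP-D3(BJ)/def2-SVP, in 70 pairs, stands at ωB97M-V/def2-TZVP in 63, is turned round in none and is too close to call in 7; this pair is one of those counted.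

Where a further pair of the class comes in, the gap at B3LYP-D3(BJ)/def2-SVP stands for the gap at ωB97M-V/def2-TZVP, give or take 0.9 kcal/mol in eight cases of ten; against a gap's 0.5 kcal/mol, a barrier's own median move is 1.9 kcal/mol: twice as much or more; these numbers leave aside how near either level comes to the truth.

This pair's gap moves by 0.2 kcal/mol, within the allowance of 0.9 kcal/mol; and an order that cannot be called at B3LYP-D3(BJ)/def2-SVP is called at ωB97M-V/def2-TZVP: the lower barrier is the 1,3-dioxolan-2-yl member's.

How often such an estimate holds was counted on some computed cases of the class; for further cases it may hold less often.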